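Which groups sit on or next to the reacting atoms? As drawn, the reaction is `[F:4][C:3][F:1].CC(C)(C1CC1)[C:6]#[CH:2]>>CC(C)(C1CC1)[C:6]1=[CH:2][C@@:3]1([F:4])[F:1]`.

As drawn, from left to right, this step is an addition of a singlet carbene to an alkyne (a cyclopropene forms).

What is the first molecule? It is difluorocarbene, `[F:4][C:3][F:1]`: one carbon atom, C3, with two fluorine atoms on it, F4 and F1. C3 has two bonds as drawn, both to fluorine, and it carries no hydrogen. The two fluorine atoms are the only groups on this reacting atom.

What is the second molecule? It is a terminal alkyne, `[CH:2]#[C:6]C(C)(C)C1CC1`, with a triple bond between C2 and C6. C2 stands at the end of the chain and bears one hydrogen. C6 bears a quaternary carbon, and that carbon carries two methyl groups and a cyclopropyl ring. The alkyne's two reacting atoms therefore differ as drawn: hydrogen on one, a branched carbon group on the other.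

Which bonds change? Two new bonds form, C3-C2 and C3-C6, and both run from the carbene carbon to an alkyne carbon. C2-C6 drops to a double bond in the same step. The quaternary carbon, its two methyl groups and the cyclopropyl ring keep every bond as drawn, and so does the link between that carbon and C6.

What is new in the product? A three-membered ring of C2, C3 and C6 is new, a cyclopropene with its double bond between C2 and C6. C3 is now a ring carbon bearing F4 and F1, C2 is a ring carbon bearing its hydrogen, and C6 is a ring carbon bearing the branched group. The product holds two three-membered rings, joined through the quaternary carbon.

In this class two molecules meet at the saddle point; level, geometries and harmonic frequencies: B3LYP-D3(BJ)/def2-SVP; ideal gases, 298.15 K, 1 atm each; barriers count from the separated molecules.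

From electronic to Gibbs free energy a barrier adds three changes: zero-point energy, thermal enthalpy, and entropy times minus the temperature.

6.0 kcal/mol in electronic energy, 17.6 kcal/mol in free energy: a correction of +11.6 kcal/mol.

The entropy term alone comes to +11.4 kcal/mol: at the saddle point two molecules move as one unit, and free motion has turned into vibration.

Over 35 counted reactions of the class: a median of +11.8 kcal/mol, +10.7 kcal/mol to +12.3 kcal/mol for four in five; here it lies inside that range.

Among these reactions a correction of +11.8 kcal/mol brought the electronic barrier to the one in free energy, within a margin of 1.1 kcal/mol, in at least four cases in five.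

Here: 17.8 kcal/mol by the sum, 17.6 kcal/mol by the calculation: 0.2 kcal/mol apart, inside the margin.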